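A: A first look at the drawing: `C/[C:8](=[CH:3]/[C:1](c1ccncc1)=[O:4])[O:2][CH:7]=O>>C[C:8](/[CH:3]=[C:1](/c1ccncc1)[O:4][CH:7]=O)=[O:2]`. The forecaster thought at once of a formyl group carried between the two oxygens of one enolized framework.

B: Name the step for me.

A: The step drawn here, read from left to right, is a 1,5-shift of an acyl group between the two oxygens of an enol ester of a 1,3-dicarbonyl compound.

B: Read the drawing atom by atom. What carries what?

A: In the reactant the formyl carbon C7 is bonded to O2, and O2 sits on C8, which also bears the methyl group. C8 is double-bonded to C3, C3 is joined to C1, and C1 bears the pyridine ring and the carbonyl oxygen O4.

B: And what changes on the way to the product?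

A: O4-C7 forms and O2-C7 breaks. C1-C3 rises to a double bond while C3-C8 drops to a single bond. C8-O2 rises to a double bond and O4-C1 drops to a single bond.

B: What did the forecaster make of the crossing point?

A: The forecaster pictured C7 partly bonded to both oxygens and pyramidalized toward a tetrahedral carbon. It reasoned that the two oxygens would be similar nucleophiles and similar leaving groups. It concluded that the two ends would be nearly symmetric and that the transition state should be central.

B: Did it give the two partial bonds one length?

A: The forecaster expected them to differ slightly. It reasoned that the product would not be clearly favoured. It therefore expected the breaking bond O2-C7 to be slightly shorter than the forming bond O4-C7.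

B: And the height of the climb?

A: The forecaster argued that the formyl group would have to give up carbonyl conjugation at the crossing point. It expected that loss to fix the height of the barrier.

B: Then to the calculation. Start with the bond that breaks.

A: The optimised reactant has O2-C7 at 1.37 Å at the reactant end of the path. Next comes O2-C7 at 1.68 Å at the transition state. The forecast of 1.93 Å for O2-C7 is 0.25 Å longer than the calculated value.

B: And the bond that forms?

A: On the other side of the formyl carbon the calculation has O4-C7 at 1.68 Å. The forecast of 1.99 Å for O4-C7 is 0.31 Å longer than the calculated value. The path closes with O4-C7 at 1.38 Å at the product end of the path. Side by side, O4-C7 at the transition state, 1.68 Å, and O2-C7, 1.68 Å, are about the same.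

B: Can you place the saddle point on a scale from reactant to product? Begin with the backbone.

A: By bond order is meant the Wiberg bond order in the IAO basis, by charge the IAO charge, at B3LYP-D3(BJ)/def2-SVP. The backbone carries a C1-C3 bond order of 1.36 at the transition state and a C3-C8 bond order of 1.35. Beside them stand a C8-O2 bond order of 1.39 and an O4-C1 bond order of 1.36.

B: And the two bonds to C7?

A: Here the calculation has an O4-C7 bond order of 0.53 and an O2-C7 bond order of 0.53. O4-C7 stands at 52% of its change in bond order, and O2-C7 stands at 49% of its change in bond order. The two forming and breaking bonds have made 51% of their change in bond order on average, with a synchronicity of 0.97 at the transition state. The blind forecast that the transition state would be central holds: the saddle point is central.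

B: What do the three atoms of the transfer carry?

A: For O4 the path opens with a charge of -0.42 e on O4 at the reactant end of the path and reaches a charge of -0.37 e on O4 at the transition state. For O2 it opens with a charge of -0.32 e on O2 at the reactant end of the path and reaches a charge of -0.36 e on O2 at the transition state. For C7 it opens with a charge of 0.42 e on C7 at the reactant end of the path and reaches a charge of 0.42 e on C7 at the transition state.

B: Is there any stop along the way?

A: The path runs in one stage.

B: So to the energy. How do the two ends compare?

A: Unless something else is named, an energy here is an electronic energy at ωB97M-V/def2-TZVP on geometries from B3LYP-D3(BJ)/def2-SVP in the gas phase, and a barrier is counted from the minimum at the reactant end of the path. For the overall balance the calculation has a reaction energy in electronic energy between the minima at the two ends of the path at ωB97M-V/def2-TZVP//B3LYP-D3(BJ)/def2-SVP in the gas phase that comes to 0.2 kcal/mol.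

B: Does a solvent continuum move the climb?

A: Going from the gas phase to the SMD (solvation model based on density) continuum model of acetonitrile at B3LYP-D3(BJ)/def2-SVP, in electronic energy, moves the barrier, counted from the reactant at its lowest located minimum, by 0.2 kcal/mol, which counts as about the same. Going from the gas phase to the SMD (solvation model based on density) continuum model of toluene at B3LYP-D3(BJ)/def2-SVP, in electronic energy, moves the barrier, counted from the reactant at its lowest located minimum, by 0.3 kcal/mol, which counts as about the same.

B: And the barrier itself, across the functionals?

A: On the geometries optimised at B3LYP-D3(BJ)/def2-SVP, the saddle point's and those of the minima on both sides, the barrier in electronic energy above the minimum at the reactant end of the path in the gas phase comes to 10.5 kcal/mol at B3LYP-D3(BJ)/def2-SVP, 9.8 kcal/mol at B3LYP/6-31G(d), 10.0 kcal/mol at B3LYP-D3(BJ)/def2-TZVP, 12.8 kcal/mol at ωB97X-D/def2-SVP and 11.9 kcal/mol at ωB97M-V/def2-TZVP. The blind forecast of 29.0 kcal/mol for the barrier in electronic energy above the minimum at the reactant end of the path at ωB97M-V/def2-TZVP//B3LYP-D3(BJ)/def2-SVP in the gas phase lies 17.1 kcal/mol over the calculated value.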